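`c1coc(/[N:5]=[CH:2]/[C:8]2=[C:3]([CH3:7])CCC2)c1`

A: One group changes and nothing else: the group on N5 is 2-furyl in `CC1=C(/C=N/c2ccco2)CCC1` and cyclobutyl in `CC1=C(/C=N/C2CCC2)CCC1`.

B: Where does that group stand relative to the reacting atoms?

A: Directly on one of them. For the 2-furyl member, the reaction as drawn is `c1coc(/[N:5]=[CH:2]/[C:8]2=[C:3]([CH3:7])CCC2)c1>>c1coc([NH:5]/[CH:2]=[C:8]2/CCC[C:3]2=[CH2:7])c1`. H7-C7 breaks and H7-N5 forms. The same hydrogen travels from the methyl carbon C7 to N5, the atom that carries the varied group. Along the chain between them, C2-N5 and C3-C8 drop to single bonds, while C8-C2 and C7-C3 rise to double bonds. The cyclobutyl member makes the same changes, as drawn.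

B: Then two things are open. How high is the barrier in each member? And what happens at each transition state, with the group standing on the atom that receives H7?

A: Barriers come first. The level is ωB97M-V/def2-TZVP//B3LYP-D3(BJ)/def2-SVP in the gas phase, the energies are given in electronic energy and a barrier is counted from the reactant at its lowest located minimum, unless something else is named. From the cyclobutyl member to the 2-furyl member the barrier in electronic energy above the reactant at its lowest located minimum at ωB97M-V/def2-TZVP//B3LYP-D3(BJ)/def2-SVP in the gas phase goes up by 1.1 kcal/mol, from 33.7 kcal/mol to 34.8 kcal/mol.

B: Now the saddle points. The new bond at N5 is the one to ask about, and then the bond that H7 leaves. How far has each come?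

A: By bond order is meant the Wiberg bond order in the IAO basis, by charge the IAO charge, at B3LYP-D3(BJ)/def2-SVP. H7-C7 and H7-N5 are about equally far along at the transition state of the cyclobutyl member.

B: And side by side? Take the progress of those two bonds, the charges on the atoms that exchange H7, and how evenly the bonds change.

A: The two members are about the same in the mean share of their change in bond order that the two forming and breaking bonds have made, the charge on H7, the charge on C7, the charge on N5 and the synchronicity, all at the transition state.

B: Where on the path does the saddle point stand?

A: The transition state is central in both members.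

B: Where does the step end? The product carries an N-H bond at N5 and a methylene end at C7, as in `C=C1CCC/C1=C/Nc1ccco1` and `C=C1CCC/C1=C/NC1CCC1`.

A: The reaction energy in electronic energy between the reactant and the product, each at its lowest located minimum at ωB97M-V/def2-TZVP//B3LYP-D3(BJ)/def2-SVP in the gas phase for the cyclobutyl member, 7.9 kcal/mol, is lower than that for the 2-furyl member, 10.1 kcal/mol.

B: How do the two barriers look at the level of the geometries?

A: The barrier in electronic energy above the reactant at its lowest located minimum at B3LYP-D3(BJ)/def2-SVP in the gas phase for the cyclobutyl member, 29.4 kcal/mol, is lower than that for the 2-furyl member, 31.8 kcal/mol.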